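The bonds to be made in `O=[C:8]=[CH:2]C(F)(F)F.O=[C:3]=[CH:5]C(F)(F)F>>O=[C:8]1[C@@H:2](C(F)(F)F)[C:3](=O)[C@@H:5]1C(F)(F)F` are C2-C3 and C8-C5, two new bonds between carbon atoms, and each of them joins one reactant to the other. Neither reactant loses an atom, and no bond breaks. C2-C8 and C5-C3, drawn as carbon-carbon double bonds in the reactants, each drop to a single bond in the product. The step drawn here, read from left to right, is a [2+2] cycloaddition of two ketenes to a cyclobutane-1,3-dione. Both reactants are the same compound, so the atom labels alone tell the two molecules apart. In one molecule, C8 is the central carbon of the ketene unit, double-bonded to an oxygen atom and to C2, and C2 carries one hydrogen atom and one trifluoromethyl group. In the other molecule, C3 is the central carbon, double-bonded to an oxygen atom and to C5, and C5 carries one hydrogen atom and one trifluoromethyl group. The new bonds pair unlike carbons. C2-C3 joins a carbon bearing a trifluoromethyl group to the central carbon of the other ketene, and C8-C5 joins the remaining central carbon to the remaining carbon bearing a trifluoromethyl group. The product holds one four-membered ring, made of carbon atoms alone. Its atoms run C8, C2, C3, C5 and back to C8, so C8 stands opposite C3 and C2 stands opposite C5. C8 has two neighbours in the reactant and three in the product: its oxygen atom, C2 and C5. C3 likewise ends with three neighbours: its oxygen atom, C2 and C5. C2 has three neighbours in the reactant and four in the product: its hydrogen atom, the carbon of its trifluoromethyl group, C8 and C3. C5 ends with its hydrogen atom, the carbon of its trifluoromethyl group, C3 and C8. The carbon-oxygen double bonds at C8 and C3 are drawn on both sides of the arrow, and each trifluoromethyl group stays on its carbon. The reacting atoms thus bear two carbonyl oxygen atoms and two trifluoromethyl groups, and C2 and C5 are drawn as stereocentres in the product.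
At B3LYP-D3(BJ)/def2-SVP in the gas phase: electronic energies, counted from the complex of the two partners; a bond's progress is the share made of its change in Wiberg bond order between the path's two ends. This step's barrier is 25.2 kcal/mol and its reaction energy -18.0 kcal/mol. At the saddle point C2-C3 measures 1.73 Å (bond order 0.65) and C8-C5 measures 2.54 Å (bond order 0.17). There the two forming bonds have come 45% of their way on the mean; in its class, 68 steps computed alike, the median is 39% and eight of ten lie between 29% and 47%: this step lies inside that span. Of these steps the half with a reaction energy of -27.8 kcal/mol or under has its saddle points at a median of 33%, the other half at 43%: in this class the bonds have come less far at the saddle points of the more downhill steps; this step is of the less downhill half. Three classes, computed alike and ordered by their median reaction energies, each with that median and, behind it, the median of how far the bonds have come at its saddle points: 120 steps of the kind a 1,3-dipolar cycloaddition of an azomethine imine to an alkene: -37.5 kcal/mol, 31%; this step's own class, 68 steps: -27.8 kcal/mol, 39%; 509 steps of the kind a Cope rearrangement: -2.0 kcal/mol, 49%. Over the steps of this step's class the bond in C2-C3's place is the further along at the saddle point in 99 of every 100, the one in C8-C5's place in 1; in 0 the two are level or no call can be made; in this step C2-C3 is the further along.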